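`Br[c:8]1o[cH:9][cH:4][cH:3]1.Fc1cccc([CH:1]=[O:7])c1`

Bromine sits on C8 of the ring in `Br[c:8]1o[cH:9][cH:4][cH:3]1`, beside the ring oxygen, while C9 on the other side of that oxygen carries hydrogen. C3 is bonded to C8, and C4 to C9. In `Fc1cccc([CH:1]=[O:7])c1`, C1 carries hydrogen, O7 and a fluorine-bearing benzene ring. The step as drawn is `Br[c:8]1o[cH:9][cH:4][cH:3]1.Fc1cccc([CH:1]=[O:7])c1>>Fc1cccc([C@H:1]2[C@H:9]3O[C@:8](Br)([CH:3]=[CH:4]3)[O:7]2)c1`.

What changes? C9-C1 and C8-O7 are the two new bonds. C4-C3 rises to a double bond, while C9-C4, C3-C8 and C1-O7 each drop to a single bond. The step drawn here, read from left to right, is a hetero-Diels-Alder reaction of a diene with a heterodienophile.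

What should this step cost? The forecaster reasoned that the furan ring would lose its stabilization on the way to the transition state. It reasoned that the carbonyl group would be a poor two-atom partner with a strong, polarized pi bond.

And what should it release? The forecaster reasoned that trading two pi bonds for two sigma bonds would normally release energy. It expected the lost furan stabilization, the lost conjugation of carbonyl and benzene ring and the bicyclic framework to eat into that gain.

How high is the barrier? For the energies, unless something else is named, an energy here is an electronic energy at ωB97M-V/def2-TZVP on geometries from B3LYP-D3(BJ)/def2-SVP in the gas phase and a barrier is counted from the separated molecules. The climb to the saddle point is a barrier of 24.7 kcal/mol at ωB97M-V/def2-TZVP//B3LYP-D3(BJ)/def2-SVP in the gas phase, in electronic energy, above the separated molecules. The blind forecast of 30.0 kcal/mol for the barrier in electronic energy above the separated molecules at ωB97M-V/def2-TZVP//B3LYP-D3(BJ)/def2-SVP in the gas phase proved 5.3 kcal/mol too high.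

Does that figure depend on the kind of energy? Zero-point energy comes next, with a barrier of 25.8 kcal/mol at ωB97M-V/def2-TZVP//B3LYP-D3(BJ)/def2-SVP in the gas phase, in electronic energy with zero-point energy, above the separated molecules. Enthalpy brings a barrier of 25.2 kcal/mol at ωB97M-V/def2-TZVP//B3LYP-D3(BJ)/def2-SVP in the gas phase, in enthalpy, above the separated molecules. Free energy opens with a barrier of 39.3 kcal/mol at ωB97M-V/def2-TZVP//B3LYP-D3(BJ)/def2-SVP in the gas phase, in free energy (harmonic, 1 atm), above the separated molecules. The treatment of the low modes gives a barrier of 40.2 kcal/mol at ωB97M-V/def2-TZVP//B3LYP-D3(BJ)/def2-SVP in the gas phase, in free energy (low modes after Grimme, 1 atm), above the separated molecules.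

The standard state of a free energy for dissolved molecules is the fixed reference concentration at which each species is counted, in place of a fixed reference pressure. The harmonic treatment then gives a barrier of 37.4 kcal/mol at ωB97M-V/def2-TZVP//B3LYP-D3(BJ)/def2-SVP in the gas phase, in free energy (harmonic, 1 M), above the separated molecules. The low modes after Grimme give a barrier of 38.3 kcal/mol at ωB97M-V/def2-TZVP//B3LYP-D3(BJ)/def2-SVP in the gas phase, in free energy (low modes after Grimme, 1 M), above the separated molecules.

What do other levels give on the same geometries? With the saddle point and the minima on both sides kept as optimised at B3LYP-D3(BJ)/def2-SVP, the barrier in electronic energy above the separated molecules in the gas phase comes to 24.5 kcal/mol at B3LYP-D3(BJ)/def2-SVP, 23.2 kcal/mol at B3LYP-D3(BJ)/6-31G(d), 23.2 kcal/mol at M06-2X/6-31G(d) and 24.7 kcal/mol at ωB97M-V/def2-TZVP. Against the geometry's own level, from B3LYP-D3(BJ)/def2-SVP to B3LYP-D3(BJ)/6-31G(d)//B3LYP-D3(BJ)/def2-SVP the barrier, counted from the separated molecules, falls by 1.3 kcal/mol; both barriers are in electronic energy in the gas phase. The second functional on that basis set reads alike in form: from B3LYP-D3(BJ)/def2-SVP to M06-2X/6-31G(d)//B3LYP-D3(BJ)/def2-SVP the barrier, counted from the separated molecules, falls by 1.3 kcal/mol; both barriers are in electronic energy in the gas phase.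

Does a continuum medium move the barrier? The barrier, counted from the separated molecules, moves by 0.1 kcal/mol on the way from the gas phase into a conductor-like polarizable continuum model of acetonitrile, at B3LYP-D3(BJ)/def2-SVP, in electronic energy: the two values count as about the same. The second model of that medium comes next: the barrier, counted from the separated molecules, moves by 0.5 kcal/mol on the way from the gas phase into the SMD (solvation model based on density) continuum model of acetonitrile, at B3LYP-D3(BJ)/def2-SVP, in electronic energy: the two values count as about the same. The other medium has the same two models. With the first, the barrier, counted from the separated molecules, moves by 0.0 kcal/mol on the way from the gas phase into a conductor-like polarizable continuum model of toluene, at B3LYP-D3(BJ)/def2-SVP, in electronic energy: the two values count as about the same. With the second, the barrier, counted from the separated molecules, moves by 0.2 kcal/mol on the way from the gas phase into the SMD (solvation model based on density) continuum model of toluene, at B3LYP-D3(BJ)/def2-SVP, in electronic energy: the two values count as about the same.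

Where does the step lead? The blind forecast of -4.0 kcal/mol for the reaction energy in electronic energy between the separate, relaxed molecules of the two sides at ωB97M-V/def2-TZVP//B3LYP-D3(BJ)/def2-SVP in the gas phase proved 5.8 kcal/mol too low. The step has a 1.8 kcal/mol reaction energy at ωB97M-V/def2-TZVP//B3LYP-D3(BJ)/def2-SVP in the gas phase, in electronic energy, between the separate, relaxed molecules of the two sides. The path shows a 6.0 kcal/mol reaction energy at ωB97M-V/def2-TZVP//B3LYP-D3(BJ)/def2-SVP in the gas phase, in electronic energy, between the minima at the two ends of the path. The calculation also holds a 13.9 kcal/mol reaction energy at B3LYP-D3(BJ)/def2-SVP in the gas phase, in electronic energy, between the minima at the two ends of the path.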